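Notes for later: azide plus alkyne, one group varied across four members.

Start with what sits on the reacting atoms. The azide partner is `N#Cc1ccc([N:9]=[N+:3]=[N-:1])cc1`, the same molecule in all four members. N9 carries the para-cyanophenyl ring, N3 is the middle nitrogen with the formal plus charge, and N1 is the terminal nitrogen with the formal minus charge and nothing else on it. The alkyne partner of the trifluoromethyl member is `C[C:4]#[C:6]C(F)(F)F`, with a methyl group on C4 and the trifluoromethyl group on C6. These two labels mean one thing throughout: C4 is the alkyne carbon with the methyl group, C6 the alkyne carbon with the group that varies. The other three alkynes are `CS[C:6]#[C:4]C` (methylthio), `CO[C:6]#[C:4]C` (methoxy) and `C[C:4]#[C:6]CO` (hydroxymethyl).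

Written out for the trifluoromethyl member, the reaction is `N#Cc1ccc([N:9]=[N+:3]=[N-:1])cc1.C[C:4]#[C:6]C(F)(F)F>>C[c:4]1[n:9](-c2ccc(C#N)cc2)[n:3][n:1][c:6]1C(F)(F)F`. Two bonds form, N9-C4 and N1-C6, and the two molecules close up into one ring. The drawn product there is `C[c:4]1[c:6](C(F)(F)F)[n:1][n:3][n:9]1-c1ccc(C#N)cc1`, a five-membered ring of three nitrogens and two carbons. The three nitrogens stay in a row, N9, N3, N1, and the two alkyne carbons bridge the ends of that row. The methyl-bearing C4 ends up beside the aryl-bearing N9, and the varied group stays on C6, beside N1. All four drawings pair the atoms this way, the other products being `CSc1nnn(-c2ccc(C#N)cc2)c1C`, `COc1nnn(-c2ccc(C#N)cc2)c1C` and `Cc1c(CO)nnn1-c1ccc(C#N)cc1`.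

Now what differs. Only the group on C6 changes, and it is bonded straight to a reacting atom, with C4 one bond further on across the alkyne. The methyl group on C4 and the whole azide stay put. The useful sort goes by the atom bonded to C6. In the trifluoromethyl and hydroxymethyl members that atom is a carbon, bearing three fluorines in the one case and two hydrogens and a hydroxyl in the other. In the methylthio and methoxy members it is a sulfur and an oxygen, each carrying a methyl group of its own.

Open questions. How high is the barrier in each member? Does the sort by attached atom show up in those barriers? Which other quantity changes from member to member along with them? One quantity at a time.

Energy convention for these notes: here the level is ωB97M-V/def2-TZVP//B3LYP-D3(BJ)/def2-SVP in the gas phase, energies are told in electronic energy and a barrier is measured from the separated molecules, save where something else is named. Barriers next: in rising order of the barrier in electronic energy above the separated molecules at ωB97M-V/def2-TZVP//B3LYP-D3(BJ)/def2-SVP in the gas phase: the trifluoromethyl member, 19.1 kcal/mol, and the hydroxymethyl member, 19.2 kcal/mol, and the methylthio member, 19.8 kcal/mol, about the same; the methoxy member, 22.4 kcal/mol. The four members span a range of 3.3 kcal/mol between the lowest and the highest value of the barrier in electronic energy above the separated molecules at ωB97M-V/def2-TZVP//B3LYP-D3(BJ)/def2-SVP in the gas phase in the series.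

Now the reaction energy. Each member closes the same kind of ring from the same azide, and the varied group stays on C6 throughout. What does the calculation assign to that ring closure in each case? In rising order of the reaction energy in electronic energy between the separate, relaxed molecules of the two sides at ωB97M-V/def2-TZVP//B3LYP-D3(BJ)/def2-SVP in the gas phase: the methoxy member, -79.0 kcal/mol; the trifluoromethyl member, -71.5 kcal/mol, and the hydroxymethyl member, -70.9 kcal/mol, about the same; the methylthio member, -69.2 kcal/mol.

Next, the transition state itself, and the convention for anything on bonds and atoms: charges are IAO charges and bond orders are Wiberg bond orders in the IAO basis, at B3LYP-D3(BJ)/def2-SVP. How far have the two new bonds come? The transition state is early in all four members. On average the two forming bonds stand at 22% of their change in bond order at the transition state of the trifluoromethyl member; on average the two forming bonds stand at 22% of their change in bond order at the transition state of the hydroxymethyl member. On average the two forming bonds stand at 22% of their change in bond order at the transition state of the methylthio member; on average the two forming bonds stand at 21% of their change in bond order at the transition state of the methoxy member.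

Do N9-C4 and N1-C6 keep pace with each other? For one member the calculation answers directly: N1-C6 and N9-C4 are about equally far along at the transition state of the trifluoromethyl member. Over the series, how evenly do they change? In rising order of the synchronicity at the transition state: the hydroxymethyl member, 0.82; the methoxy member, 0.88, and the trifluoromethyl member, 0.89, and the methylthio member, 0.90, about the same.

One length to look at: the contact to the carbon that bears the varied group. The optimised structures show an N1-C6 distance of 2.10 Å at the transition state of the trifluoromethyl member and an N1-C6 distance of 2.07 Å at the transition state of the hydroxymethyl member. Beside those stand an N1-C6 distance of 2.12 Å at the transition state of the methylthio member and an N1-C6 distance of 2.12 Å at the transition state of the methoxy member.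

Charges last, with the members as the contrast. The atom carrying the varied group is C6. What charge does it hold? In rising order of the charge on C6 at the transition state: the methylthio member, -0.22 e; the trifluoromethyl member, -0.13 e; the hydroxymethyl member, -0.07 e; the methoxy member, 0.12 e. And its alkyne neighbour, the carbon with the methyl group? In rising order of the charge on C4 at the transition state: the methoxy member, -0.06 e; the methylthio member, -0.02 e; the hydroxymethyl member, 0.02 e; the trifluoromethyl member, 0.05 e. Then the azide, starting from the terminal nitrogen that meets C6: in rising order of the charge on N1 at the transition state: the hydroxymethyl member, -0.15 e, and the methoxy member, -0.15 e, about the same; the methylthio member, -0.11 e, and the trifluoromethyl member, -0.10 e, about the same. The aryl-bearing end comes out with -0.19 e on N9 at the transition state of the trifluoromethyl member and -0.19 e on N9 at the transition state of the methylthio member. Beside those stand -0.20 e on N9 at the transition state of the hydroxymethyl member and -0.20 e on N9 at the transition state of the methoxy member.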